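All the forecaster saw were the structures, the bonds that change, the level, the medium and what was asked. It saw no number from the calculation. The step as drawn is `CS[C:4](=[S:3])[O:8][CH2:5][CH2:9]c1ccncc1>>CS[C:4]([SH:3])=[O:8].c1cc([CH:9]=[CH2:5])ccn1`. The step drawn here, read from left to right, is a Chugaev elimination.

Read the left side as you would read any substrate on the bench. C4 is the thiocarbonyl carbon: it holds S3 by a double bond, and it also carries a methylthio group and O8. O8 leads on to the methylene carbon C5. C5 is joined to C9, and C9 bears the pyridine ring and H9. On the right side, C4 keeps its methylthio group and S3 carries the former H9, while C5 and C9 end up as the two carbons of an alkene with the pyridine ring on C9. So H9-S3 forms, H9-C9 breaks and C5-O8 breaks. C9-C5 rises to a double bond, O8-C4 rises to a double bond and C4-S3 drops to a single bond. The reacting atoms form a ring of six atoms at the transition state.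

The forecaster reasoned that the electrons would shift around this ring in one concerted move. It reasoned that C5, a primary methylene, would offer no help to the partial positive character appearing as C5-O8 lengthened, and that this would hold the barrier up. The forecaster thought the pyridine ring on C9 would trim the barrier somewhat. It pictured H9 in transit between C9 and S3, with C5-O8 stretched beyond a normal single bond and still unbroken. It judged that making and breaking would both be under way and incomplete, so the saddle point should sit near the middle of the path. The forecaster guessed a figure for the barrier and a length each for H9-C9 and C5-O8.

Now for the optimised structures, beginning at the carbon that loses its hydrogen. That bond shows H9-C9 measuring 1.10 Å at the reactant end of the path and H9-C9 measuring 1.28 Å at the transition state. The forecast of 1.40 Å for H9-C9 came out 0.12 Å too long. On the oxygen side of the ring, the calculation has C5-O8 measuring 1.44 Å at the reactant end of the path and C5-O8 measuring 1.98 Å at the transition state. On this distance, the forecast of 2.05 Å for C5-O8 came out 0.07 Å too long, which counts as a hit. The new bond to sulfur shows H9-S3 measuring 1.75 Å and H9-S3 measuring 1.35 Å at the product end of the path.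

Distances alone leave open how far each bond has really come, so bond orders are the next thing to read. By bond order is meant the Wiberg bond order in the IAO basis, by charge the IAO charge, at B3LYP-D3(BJ)/def2-SVP. The bonds being made and broken show a bond order of 0.37 for H9-S3 at the transition state, a bond order of 0.52 for H9-C9 and a bond order of 0.37 for C5-O8. Elsewhere in the ring the calculation has a bond order of 1.31 for C9-C5, a bond order of 1.48 for O8-C4 and a bond order of 1.30 for C4-S3. The oxygen in the ring carries a charge of -0.30 e on O8 at the reactant end of the path and a charge of -0.41 e on O8 at the transition state. The sulfur carries a charge of -0.19 e on S3 at the reactant end of the path and a charge of -0.15 e on S3 at the transition state.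

How far along is the saddle point? H9-S3 has made 38% of its change in bond order, H9-C9 has made 44% of its change in bond order, and C5-O8 has made 58% of its change in bond order. On average the three forming and breaking bonds stand at 47% of their change in bond order. The blind forecast that the transition state would be central holds: the saddle point is central.

That leaves the energy, which is what a chemist planning this step wants to know. Barriers are counted from the reactant at its lowest located minimum; unless something else is named they are given in electronic energy, in the gas phase, at ωB97M-V/def2-TZVP//B3LYP-D3(BJ)/def2-SVP. The step as a whole comes with a reaction energy of 11.5 kcal/mol in electronic energy between the separate, relaxed molecules of the two sides at ωB97M-V/def2-TZVP//B3LYP-D3(BJ)/def2-SVP in the gas phase. For the polar medium, going from the gas phase to the SMD (solvation model based on density) continuum model of acetonitrile at B3LYP-D3(BJ)/def2-SVP, in electronic energy, moves the barrier, counted from the reactant at its lowest located minimum, by 0.2 kcal/mol, which counts as about the same. For the nonpolar one, going from the gas phase to the SMD (solvation model based on density) continuum model of toluene at B3LYP-D3(BJ)/def2-SVP, in electronic energy, moves the barrier, counted from the reactant at its lowest located minimum, by 0.1 kcal/mol, which counts as about the same. Back in the gas phase, with the saddle point and the minima on both sides kept as optimised at B3LYP-D3(BJ)/def2-SVP, the barrier in electronic energy above the reactant at its lowest located minimum in the gas phase comes to 37.5 kcal/mol at B3LYP-D3(BJ)/def2-SVP, 36.4 kcal/mol at B3LYP-D3(BJ)/def2-TZVP, 44.4 kcal/mol at M06-2X/6-311+G(d,p), 38.9 kcal/mol at PBE0-D3(BJ)/def2-TZVP and 43.7 kcal/mol at ωB97M-V/def2-TZVP. The blind forecast of 34.0 kcal/mol for the barrier in electronic energy above the reactant at its lowest located minimum at ωB97M-V/def2-TZVP//B3LYP-D3(BJ)/def2-SVP in the gas phase came out 9.7 kcal/mol too low.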